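At the reactant end of the path, every bond stands as drawn on the left of the reaction: `CCC[C:2]#[N+:7][S-:4].C[C:9]#[C:1]C=O>>CCC[c:2]1[n:7][s:4][c:1](C=O)[c:9]1C`. The first partner is a chain of three heavy atoms, C2, N7 and S4. C2 carries the propyl chain and is triple-bonded to N7, and N7 is bonded to S4. The formal charges sit on these atoms as well: positive on N7, negative on S4. The second partner has its triple bond between C9 and C1. C9 carries a methyl group, and C1 carries the aldehyde group.

The product holds a five-membered ring. Around that ring run C2, N7, S4, C1 and C9. Two new bonds form, C2-C9 and S4-C1, so in the ring the carbon with the methyl group stands next to the carbon with the propyl chain, and the carbon with the aldehyde group stands next to sulfur. C2-N7 and C9-C1, triple as drawn on the left, are ring bonds on the right.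

The step drawn here, read from left to right, is a 1,3-dipolar cycloaddition of a nitrile sulfide to an alkyne.

From the drawing alone, three matters stay open: the height of the pass between the two ends, the place of the transition state, and the timing of the new bonds. To follow them, the atoms of C2-C9 and S4-C1 are the ones to watch. The level is B3LYP-D3(BJ)/def2-SVP in the gas phase and the energies are given in electronic energy, unless something else is named; a barrier is counted from the complex of the two partners. By bond order is meant the Wiberg bond order in the IAO basis.

Take C2 and C9, and S4 and C1, where the stretch opens. In the calculation, at 1% of the stretch of the path in which the bonds change the electronic energy at B3LYP-D3(BJ)/def2-SVP in the gas phase is 13.2 kcal/mol above the complex of the two partners, with C2-C9 at 2.59 Å (bond order 0.07), S4-C1 at 2.98 Å (0.06).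

Where does the transition state lie? The transition state lies at 21% of the stretch of the path in which the bonds change, and judged by how far the bond changes have come, the transition state is early.

How high is the pass? The climb comes out as a barrier in electronic energy above the complex of the two partners at B3LYP-D3(BJ)/def2-SVP in the gas phase that comes to 16.8 kcal/mol. Right beside it stands a barrier in electronic energy above the complex of the two partners at ωB97M-V/def2-TZVP//B3LYP-D3(BJ)/def2-SVP in the gas phase that comes to 19.6 kcal/mol.

In how many stages does the path run? The path runs in one stage.

Do C2-C9 and S4-C1 change together or one after the other? C2-C9 reaches half of its change at 40% of the stretch of the path in which the bonds change, and S4-C1 reaches half of its change at 54% of that stretch.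

Now look again at C2 and C9, and at S4 and C1, on the far side of the pass. The optimised path has this: at 98% of the stretch of the path in which the bonds change the electronic energy at B3LYP-D3(BJ)/def2-SVP in the gas phase is 50.4 kcal/mol below the complex of the two partners, with C2-C9 at 1.47 Å (bond order 1.16), S4-C1 at 1.87 Å (1.07). At 98% of that stretch the path is not yet at its end: the energy there lies 18.3 kcal/mol above the minimum at the product end of the path. The calculation gives a reaction energy in electronic energy between the minima at the two ends of the path at B3LYP-D3(BJ)/def2-SVP in the gas phase that comes to -68.7 kcal/mol.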